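`C[Si](C)(C)[N:3]=[N+:4]=[N-:1].C[CH:2]=[CH2:9]`

Two bonds have to be made: N3-C9 forms and N1-C2 forms. That much can be read from the azide `C[Si](C)(C)N=[N+]=[N-]`, from propene `C=CC`, and from the labelled equation `C[Si](C)(C)[N:3]=[N+:4]=[N-:1].C[CH:2]=[CH2:9]>>C[Si](C)(C)[N:3]1[N:4]=[N:1][C@@H:2](C)[CH2:9]1`. N3 carries the trimethylsilyl group, N1 is the free end of the azide, and N4 stands between them. In propene, C2 bears the methyl group and C9 is the methylene end. C9-C2 drops to a single bond, and so does N3-N4. The product `C[C@H]1CN([Si](C)(C)C)N=N1` is a ring of five members, and no bond is broken outright on the way to it. At the saddle point the reacting atoms form a ring of five atoms.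

What has to be known before a barrier can be quoted at all? The convention comes ahead of any number: unless something else is named, an energy here is an electronic energy at B3LYP-D3(BJ)/def2-SVP in the gas phase, and a barrier is counted from the separated molecules. The saddle point and the minima on both sides were optimised there, and every other level named below is a single point on those geometries.

How high is the climb at the geometry's own level? The calculation finds a 17.8 kcal/mol barrier in electronic energy above the separated molecules at B3LYP-D3(BJ)/def2-SVP in the gas phase. And what does the ring closure give back? The answer is a -21.2 kcal/mol reaction energy in electronic energy between the separate, relaxed molecules of the two sides at B3LYP-D3(BJ)/def2-SVP in the gas phase.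

A sceptic asks next how firmly such a number is tied to the level that produced it. Start with the other level that shares the basis set. Here the step has a 17.5 kcal/mol barrier in electronic energy above the separated molecules at PBE0-D3(BJ)/def2-SVP//B3LYP-D3(BJ)/def2-SVP in the gas phase. As for the difference, set against B3LYP-D3(BJ)/def2-SVP, PBE0-D3(BJ)/def2-SVP//B3LYP-D3(BJ)/def2-SVP moves the barrier, counted from the separated molecules, by 0.3 kcal/mol, which counts as about the same, both in electronic energy in the gas phase. For the reaction energy this level gives a -28.4 kcal/mol reaction energy in electronic energy between the separate, relaxed molecules of the two sides at PBE0-D3(BJ)/def2-SVP//B3LYP-D3(BJ)/def2-SVP in the gas phase.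

What happens when the first functional is kept and the basis set is exchanged? On the same geometries the step shows a 21.6 kcal/mol barrier in electronic energy above the separated molecules at B3LYP-D3(BJ)/def2-TZVP//B3LYP-D3(BJ)/def2-SVP in the gas phase. In the comparison, set against B3LYP-D3(BJ)/def2-SVP, B3LYP-D3(BJ)/def2-TZVP//B3LYP-D3(BJ)/def2-SVP raises the barrier, counted from the separated molecules, by 3.8 kcal/mol, both in electronic energy in the gas phase. The ring closure then comes with a -14.9 kcal/mol reaction energy in electronic energy between the separate, relaxed molecules of the two sides at B3LYP-D3(BJ)/def2-TZVP//B3LYP-D3(BJ)/def2-SVP in the gas phase.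

Two levels remain, both with that second basis set. Which numbers do they bring? One of them returns a 25.7 kcal/mol barrier in electronic energy above the separated molecules at M06-2X/def2-TZVP//B3LYP-D3(BJ)/def2-SVP in the gas phase, and beside it stands a -20.9 kcal/mol reaction energy in electronic energy between the separate, relaxed molecules of the two sides at M06-2X/def2-TZVP//B3LYP-D3(BJ)/def2-SVP in the gas phase. Against the starting point, set against B3LYP-D3(BJ)/def2-SVP, M06-2X/def2-TZVP//B3LYP-D3(BJ)/def2-SVP raises the barrier, counted from the separated molecules, by 7.9 kcal/mol, both in electronic energy in the gas phase. The other has a 23.5 kcal/mol barrier in electronic energy above the separated molecules at ωB97M-V/def2-TZVP//B3LYP-D3(BJ)/def2-SVP in the gas phase, along with a -23.9 kcal/mol reaction energy in electronic energy between the separate, relaxed molecules of the two sides at ωB97M-V/def2-TZVP//B3LYP-D3(BJ)/def2-SVP in the gas phase. For this last level, set against B3LYP-D3(BJ)/def2-SVP, ωB97M-V/def2-TZVP//B3LYP-D3(BJ)/def2-SVP raises the barrier, counted from the separated molecules, by 5.7 kcal/mol, both in electronic energy in the gas phase.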